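Start with the bonds that have to be made and broken, and put the two molecules in front of you: `CC[N+:8](=[CH2:3])[O-:6]` and `CC(C)OC[C:1]#[CH:9]`. C3 is a methylene end, double-bonded to N8; N8 also carries the ethyl group and O6, with a formal plus charge on N8 and a formal minus charge on O6. The triple bond joins C1 and C9: C1 carries the isopropoxymethyl group, C9 a hydrogen. Two bonds must form, one from C3 and one from O6, and each goes to one of those two carbons. Does anything break? No bond comes apart entirely, yet C3-N8 drops to a single bond and C1-C9 drops to a double bond. The formal charges are gone from both drawn products, and N8, C3, O6, C1 and C9 end up in a ring of five atoms.

So how can the pairing go? There are two ways, and they differ in which carbon meets which end. On the substituted carbon at oxygen path, the new bonds are C3-C9 and O6-C1: `CC[N+:8](=[CH2:3])[O-:6].CC(C)OC[C:1]#[CH:9]>>CC[N:8]1[CH2:3][CH:9]=[C:1](COC(C)C)[O:6]1`. The side group ends on the ring carbon bonded to O6. On the substituted carbon at carbon path the pairing is swapped, and the new bonds are C3-C1 and O6-C9: `CC[N+:8](=[CH2:3])[O-:6].CC(C)OC[C:1]#[CH:9]>>CC[N:8]1[CH2:3][C:1](COC(C)C)=[CH:9][O:6]1`. There the side group ends on the ring carbon bonded to C3. Each path makes one carbon-carbon and one carbon-oxygen bond; the drawn products differ in where the side group stands on the ring. Three things are open. How high is each barrier? How far have the new bonds come at each saddle point? And how do the two products compare in energy?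

Take the substituted carbon at oxygen path and follow it to its transition state, where the reacting atoms form a ring of five atoms. The optimised structure has C3-C9 at 2.13 Å and O6-C1 at 2.17 Å at the transition state of the substituted carbon at oxygen path. For the next question you need a measure: the bond orders are of Wiberg's kind, in the IAO basis, at B3LYP-D3(BJ)/def2-SVP. How far have the two new bonds come? The two forming bonds have made 31% of their change in bond order on average at the transition state of the substituted carbon at oxygen path.

Now the same walk on the substituted carbon at carbon path, again through a ring of five reacting atoms. Here the calculation finds C3-C1 at 2.18 Å and O6-C9 at 2.09 Å at the transition state of the substituted carbon at carbon path. How far have these two bonds come? The two forming bonds have made 32% of their change in bond order on average. And which of them has come further? C3-C1 and O6-C9 are about equally far along at the transition state of the substituted carbon at carbon path.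

With both saddle points in view, you can ask for their heights. The level is ωB97M-V/def2-TZVP//B3LYP-D3(BJ)/def2-SVP in the gas phase, the energies are given in electronic energy and a barrier is counted from the separated molecules, unless something else is named. How high are the two barriers? From the substituted carbon at carbon path to the substituted carbon at oxygen path the barrier in electronic energy above the separated molecules at ωB97M-V/def2-TZVP//B3LYP-D3(BJ)/def2-SVP in the gas phase goes down by 1.8 kcal/mol, from 13.0 kcal/mol to 11.2 kcal/mol. And the verdict? The substituted carbon at oxygen path is favoured over the substituted carbon at carbon path, of the paths computed.

Now the two products. How do their energies compare? The reaction energy in electronic energy between the separate, relaxed molecules of the two sides at ωB97M-V/def2-TZVP//B3LYP-D3(BJ)/def2-SVP in the gas phase on the substituted carbon at carbon path, -51.2 kcal/mol, and that on the substituted carbon at oxygen path, -52.1 kcal/mol, are about the same.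

Next set the two saddle points side by side, one question at a time. Where do they stand on their paths? The transition state is early in both paths. How do the shares of bond change compare? The mean share of their change in bond order that the two forming bonds have made at the transition state of the substituted carbon at carbon path, 32%, and that at the transition state of the substituted carbon at oxygen path, 31%, are about the same. And how evenly do the two new bonds grow on each path? The synchronicity at the transition state of the substituted carbon at carbon path, 0.93, is larger than that at the transition state of the substituted carbon at oxygen path, 0.84.

One comparison remains, with the barriers from the calculation that gave the geometries. The barrier in electronic energy above the separated molecules at B3LYP-D3(BJ)/def2-SVP in the gas phase on the substituted carbon at carbon path, 7.9 kcal/mol, is higher than that on the substituted carbon at oxygen path, 6.0 kcal/mol.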